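Two new bonds have to be made in `CC(=O)/[CH:7]=[N+:2](/C)[O-:4].C[CH:3]=[S:9]>>CC(=O)[C@H:7]1[N:2](C)[O:4][C@@H:3](C)[S:9]1`: C7-S9 and O4-C3. C7-N2 drops to a single bond, and S9-C3 drops to a single bond. As drawn, no bond is broken outright: each pair of atoms joined in the reactants stays joined in the product.

Take nothing on trust and check the atoms one by one. In `CC(=O)/[CH:7]=[N+:2](/C)[O-:4]`, C7 carries a hydrogen and a carbonyl group and is double-bonded to N2. N2 carries a methyl group and a formal positive charge, and O4, bonded to N2, carries a formal negative charge. In `C[CH:3]=[S:9]`, C3 carries a hydrogen and a methyl group and is double-bonded to S9. The drawn product `CC(=O)[C@@H:7]1[S:9][C@H:3](C)[O:4][N:2]1C` has a five-membered ring that runs C7, N2, O4, C3, S9 and back to C7. N2 and O4 carry no formal charge there, and the carbonyl group on C7 is drawn unchanged. C7 and C3 each end with four different neighbours.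

The step drawn here, read from left to right, is a 1,3-dipolar cycloaddition of a nitrone to a thiocarbonyl group.

The transition state in the calculation is the exo one; the reacting atoms form a ring of five atoms, and the non-reacting carbonyl group on C7 is s-cis. Energies and distances have to come from the calculation, and two conventions apply to them. The level is B3LYP-D3(BJ)/def2-SVP in the gas phase, the energies are given in electronic energy and a barrier is counted from the complex of the two partners, unless something else is named. Throughout, by bond order is meant the Wiberg bond order in the IAO basis.

Now follow the path from the reactant end towards the product end. The path has a single stage.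

Where does the transition state lie? The transition state lies at 43% of the stretch of the path in which the bonds change. What do C7-S9 and O4-C3 look like at that point? The point at 43% of the stretch of the path in which the bonds change has an electronic energy at B3LYP-D3(BJ)/def2-SVP in the gas phase of 3.0 kcal/mol above the complex of the two partners, with 2.59 Å for C7-S9 (bond order 0.24), 2.02 Å for O4-C3 (0.37).

How high is the climb? The calculation puts it at a barrier of 3.0 kcal/mol at B3LYP-D3(BJ)/def2-SVP in the gas phase, in electronic energy, above the complex of the two partners. Beside it stands a barrier of 3.8 kcal/mol at ωB97M-V/def2-TZVP//B3LYP-D3(BJ)/def2-SVP in the gas phase, in electronic energy, above the complex of the two partners.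

How far have the two forming bonds come at the transition state? Early or late is judged here by the bond orders: on average the two forming bonds have come 31% of their way at the transition state (early under 40%, late over 60%), which makes it early; the place on the way, in per cent of the stretch, is a second measure.

How long are C7-S9 and O4-C3 on the far side of the saddle point? The point at 96% of the stretch of the path in which the bonds change has an electronic energy at B3LYP-D3(BJ)/def2-SVP in the gas phase of 13.1 kcal/mol below the complex of the two partners, with 2.01 Å for C7-S9 (bond order 0.80), 1.46 Å for O4-C3 (0.91). At 96% of that stretch the path is not yet at its end: the energy there lies 2.8 kcal/mol above the minimum at the product end of the path. The step has a reaction energy of -15.9 kcal/mol at B3LYP-D3(BJ)/def2-SVP in the gas phase, in electronic energy, between the minima at the two ends of the path.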